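A: What becomes of the atoms in this step: `CC(=O)[CH:4]=[N+:5]=[N-:3].CC[C:6](C)=[S:7]>>CC[C@:6]1(C)[N:3]=[N:5][C@@H:4](C(C)=O)[S:7]1`?

B: Two bonds have to be made: C4-S7 forms, and N3-C6 forms. C4-N5 drops to a single bond, and S7-C6 drops to a single bond. No drawn bond breaks outright. As drawn, from left to right, this step is a 1,3-dipolar cycloaddition of a diazo compound to a thiocarbonyl group.

On the left stands `CC(=O)[CH:4]=[N+:5]=[N-:3]`. Its chain ends in N3, which has a formal negative charge and is attached to N5, which has a formal positive charge, and N5 is bonded to C4. C4 carries one hydrogen and an acetyl group. The partner is the thioketone `CC[C:6](C)=[S:7]`, in which C6 carries a methyl group and an ethyl group and is doubly bonded to S7. On the right stands `CC[C@:6]1(C)[N:3]=[N:5][C@@H:4](C(C)=O)[S:7]1`, one neutral molecule built on a five-membered ring that runs S7, C4, N5, N3, C6 and back to S7. The ring holds a double bond between N3 and N5, and both formal charges are gone. C4 and C6 are stereocentres as drawn.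

The comparison is of electronic energies in the gas phase; the geometries come from B3LYP-D3(BJ)/def2-SVP and stay the same at both levels; by reaction energy is meant the difference between the separate, relaxed molecules of the two sides. This step's reaction energy reads -22.8 kcal/mol at M06-2X/def2-TZVP and -26.2 kcal/mol at ωB97M-V/def2-TZVP; the shift is -3.4 kcal/mol. Over 71 counted steps of this class, the same change of level shifts the reaction energy by -3.3 kcal/mol in the median, by -4.0 kcal/mol to -2.6 kcal/mol in eight of ten; among those counted, this step lies inside that span. On a further step of the class, take 3.3 kcal/mol off the value at M06-2X/def2-TZVP, and the result estimates its reaction energy at ωB97M-V/def2-TZVP, give or take 0.7 kcal/mol, that span's farthest reach from its median; the margin tells how well the one level can stand in for the other in this class, not how accurate either is. This step by the rule: -22.8 kcal/mol less 3.3 kcal/mol comes to -26.1 kcal/mol, where ωB97M-V/def2-TZVP gives -26.2 kcal/mol, 0.1 kcal/mol away, inside the margin.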